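Which number is the barrier of this step, and where does the step lead?

Start with the drawing: `CCC(=O)[N-:1][N+:6](C)=[CH2:7].CS[C:5]#[CH:4]>>CCC(=O)[N:1]1[N:6](C)[CH2:7][CH:4]=[C:5]1SC`. N1 carries the propanoyl group and a negative charge. N6 carries a methyl group and a positive charge, and it is double-bonded to the methylene carbon C7. In the other partner, C5 bears the methylthio group and C4 is the terminal alkyne carbon with its hydrogen. Two bonds form, C7-C4 and N1-C5, while C7-N6 drops to a single bond and C4-C5 drops from a triple to a double bond. The product holds a five-membered ring.

The step drawn here, read from left to right, is a 1,3-dipolar cycloaddition of an azomethine imine to an alkyne.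

The forecaster reasoned that the linear alkyne skeleton would have to bend. It expected the product ring to gain little extra conjugation. It thought the acyl group on N1 would reduce that nitrogen's nucleophilicity. It concluded that these factors would push the barrier up. For the energy of the whole step, the forecaster expected two pi bonds to be traded for two new single bonds. It reasoned that losing the charge separation of the dipole would add stabilization. It expected the ring double bond and the vinyl sulfide to add little stabilization. It concluded that the step would be strongly exothermic.

Now for the numbers, with one convention first: the setting, unless another is named: electronic energy, ωB97M-V/def2-TZVP//B3LYP-D3(BJ)/def2-SVP, the gas phase, with a barrier measured from the separated molecules. The calculation finds a barrier of 11.2 kcal/mol at ωB97M-V/def2-TZVP//B3LYP-D3(BJ)/def2-SVP in the gas phase, in electronic energy, above the separated molecules. The blind forecast of 17.0 kcal/mol for the barrier in electronic energy above the separated molecules at ωB97M-V/def2-TZVP//B3LYP-D3(BJ)/def2-SVP in the gas phase was 5.8 kcal/mol too high.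

That value is only the first kind of energy, so let us go through the others. Zero-point energy brings a barrier of 11.9 kcal/mol at ωB97M-V/def2-TZVP//B3LYP-D3(BJ)/def2-SVP in the gas phase, in electronic energy with zero-point energy, above the separated molecules. Enthalpy brings a barrier of 11.7 kcal/mol at ωB97M-V/def2-TZVP//B3LYP-D3(BJ)/def2-SVP in the gas phase, in enthalpy, above the separated molecules. Free energy brings a barrier of 24.7 kcal/mol at ωB97M-V/def2-TZVP//B3LYP-D3(BJ)/def2-SVP in the gas phase, in free energy (harmonic, 1 atm), above the separated molecules.

The treatment after Grimme gives each vibration an entropy between that of a harmonic oscillator and that of a free rotor, closer to the rotor the softer the vibration, while zero-point energy and enthalpy stay harmonic. With it the count comes to a barrier of 25.2 kcal/mol at ωB97M-V/def2-TZVP//B3LYP-D3(BJ)/def2-SVP in the gas phase, in free energy (low modes after Grimme, 1 atm), above the separated molecules. Changing the standard state brings a barrier of 22.9 kcal/mol at ωB97M-V/def2-TZVP//B3LYP-D3(BJ)/def2-SVP in the gas phase, in free energy (harmonic, 1 M), above the separated molecules. With the Grimme treatment, the same change brings a barrier of 23.3 kcal/mol at ωB97M-V/def2-TZVP//B3LYP-D3(BJ)/def2-SVP in the gas phase, in free energy (low modes after Grimme, 1 M), above the separated molecules.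

Next, the starting point of the count. Moving the zero gives a barrier of 11.8 kcal/mol at ωB97M-V/def2-TZVP//B3LYP-D3(BJ)/def2-SVP in the gas phase, in electronic energy, above the complex of the two partners. The same move in free energy gives a barrier of 15.1 kcal/mol at ωB97M-V/def2-TZVP//B3LYP-D3(BJ)/def2-SVP in the gas phase, in free energy (harmonic, 1 atm), above the complex of the two partners.

Finally, where the step leads. The two sides differ by a -62.0 kcal/mol reaction energy at ωB97M-V/def2-TZVP//B3LYP-D3(BJ)/def2-SVP in the gas phase, in electronic energy, between the separate, relaxed molecules of the two sides. The blind forecast of -52.0 kcal/mol for the reaction energy in electronic energy between the separate, relaxed molecules of the two sides at ωB97M-V/def2-TZVP//B3LYP-D3(BJ)/def2-SVP in the gas phase was 10.0 kcal/mol too high. The path spans a -57.7 kcal/mol reaction energy at ωB97M-V/def2-TZVP//B3LYP-D3(BJ)/def2-SVP in the gas phase, in electronic energy, between the minima at the two ends of the path. Its geometry level gives a -57.3 kcal/mol reaction energy at B3LYP-D3(BJ)/def2-SVP in the gas phase, in electronic energy, between the minima at the two ends of the path.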